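In the reaction as drawn, `[CH:5]#[N+:4][CH2-:9].C[C:3](C(F)(F)F)=[CH2:8]>>C[C@:3]1(C(F)(F)F)[CH:5]=[N:4][CH2:9][CH2:8]1`, the alkene carbon C3 bears a methyl group and a trifluoromethyl group, and C5-C3 forms at this atom. As drawn, from left to right, this step is a 1,3-dipolar cycloaddition of a nitrile ylide to an alkene. The nitrile ylide `[CH:5]#[N+:4][CH2-:9]` is a chain of three heavy atoms: C5, which bears one hydrogen; N4, which carries the positive formal charge; and C9, a methylene end with the negative formal charge. The alkene `[CH2:8]=[C:3](C)C(F)(F)F` has its double bond between C3 and C8, and C8 is a methylene end as well. The product `C[C@:3]1(C(F)(F)F)[CH:5]=[N:4][CH2:9][CH2:8]1` is one neutral molecule, a cyclic imine with a five-membered ring. C9-C8 is the other new bond, and it joins the two methylene ends. C3-C8 drops to a single bond. The carbon-nitrogen triple bond of the ylide stands in the product as a double bond, the imine group, with C5 as its carbon and N4 as its nitrogen. No pair of atoms bonded on the left side is unbonded on the right. C3 is a stereocentre in the product, drawn with one configuration, and the formal charges on N4 and C9 have no counterpart there. In this class two molecules become one; the geometries, the harmonic frequencies and the energies all come from one level, B3LYP-D3(BJ)/def2-SVP in the gas phase; for both reaction energies the reactant side's energy is taken off the product side's: a difference between the separate, relaxed molecules of the two sides. The correction of this step is +6.3 kcal/mol: its reaction energy is -70.9 kcal/mol in electronic energy and -64.6 kcal/mol with zero-point energy. The correction is a change in zero-point energy, the energy that every vibration keeps even at absolute zero: one molecule made from two has more vibrations than the two had together. Class aside, over 22,029 computed steps in which two molecules become one, none larger than 28 non-hydrogen atoms, around a median of +4.5 kcal/mol, four in five of the corrections lie from +3.4 kcal/mol to +5.6 kcal/mol; for a similar step of a class not counted here: add 4.5 kcal/mol to its electronic reaction energy; margin 1.1 kcal/mol. That margin comes from the classes counted, most of them cycloadditions, and holds less often outside them. For the 262 steps counted in this class alone the correction has a median of +6.1 kcal/mol and spans +5.6 kcal/mol to +6.6 kcal/mol in four cases of five; this step's own correction lies inside that range. With the class known, add 6.1 kcal/mol to a further step's electronic reaction energy to get the one with zero-point energy, with a margin of 0.5 kcal/mol, as far as that range reaches from the median; the margins told here describe the correction's spread, not the reaction energy's accuracy. On this step the coarser rule gives -66.4 kcal/mol against -64.6 kcal/mol computed: 1.8 kcal/mol apart, outside the coarser rule's margin of 1.1 kcal/mol. The class's rule yields -70.9 kcal/mol plus 6.1 kcal/mol, that is -64.8 kcal/mol, and leaves 0.2 kcal/mol to the computed -64.6 kcal/mol: inside the class's margin of 0.5 kcal/mol; on this step the class's rule is the closer of the two.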